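How high is the barrier when this imine takes two hydrogens from this amine borane, and how far does the figure depend on the kind of calculation?

Start with what sits on the reacting atoms in the drawing: `[BH3-:4][NH3+:8].C[C:9](C)=[N:5]c1ccccc1Cl>>[BH2:4][NH2:8].C[CH:9](C)[NH:5]c1ccccc1Cl`. The step drawn here, read from left to right, is a transfer of two hydrogens from an amine borane to an imine.

Two molecules stand on the left. The amine borane `[BH3-:4][NH3+:8]` is a boron atom, B4, joined to a nitrogen atom, N8. As drawn, B4 carries a formal negative charge and N8 a formal positive one. B4 bears three hydrogens, and H4 is the one of them that moves. N8 also bears three hydrogens, and H8 is the one of them that moves.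

The imine `C[C:9](C)=[N:5]c1ccccc1Cl` has a double bond between C9 and N5. C9 bears two methyl groups. N5 bears a benzene ring, and that ring carries a chlorine on the carbon next to the one joined to N5. Neither C9 nor N5 bears a hydrogen as drawn.

Now the changes. Two bonds break, H8-N8 and B4-H4. Two bonds form, H8-N5 and H4-C9. C9-N5 drops to a single bond. The two methyl groups, the ring and its chlorine stay attached as drawn.

On the right stands `C[CH:9](C)[NH:5]c1ccccc1Cl`, where N5 now bears the former H8 and C9 now bears the former H4. Beside it stands `[BH2:4][NH2:8]`, where B4 and N8 remain joined, each now bears two hydrogens, and the formal charges of the drawing are gone.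

Counted from the separated molecules: electronic energies, gas phase, geometries from B3LYP-D3(BJ)/def2-SVP throughout. This step's barrier is 6.4 kcal/mol at B3LYP-D3(BJ)/def2-SVP and 12.3 kcal/mol at B3LYP-D3(BJ)/def2-TZVP: it moves by +5.9 kcal/mol. That move has a median of +4.4 kcal/mol in its class (52 steps computed alike) and runs from +4.1 kcal/mol to +5.5 kcal/mol in eight of ten: this step lies over the upper end of that span. The barrier at B3LYP-D3(BJ)/def2-SVP with the class's median added came within 1.1 kcal/mol of the barrier at B3LYP-D3(BJ)/def2-TZVP in eight of ten or more of these steps: allow for as much on a next step of the class. This step's own sum, 10.8 kcal/mol, misses its barrier at B3LYP-D3(BJ)/def2-TZVP by 1.5 kcal/mol: more than the allowance; with nothing added the two barriers lie 5.9 kcal/mol apart; this step is one of the 52 steps counted.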